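The reaction `CCC[C-:1]([N+:7](C)=[CH2:3])[CH:8]=[C:5](C)[CH3:10]>>CCC/[C:1]([N:7](C)[CH3:3])=[CH:8]/[C:5](C)=[CH2:10]` starts from a species whose carbon C1, with a formal negative charge, bears a propyl group, the nitrogen N7 and the alkene carbon C8. The step drawn here, read from left to right, is a [1,6] shift of hydrogen from a methyl group, cis to the dipole on the far carbon of the vinyl group, to the methylene end of a vinyl azomethine ylide, giving an N-methyl-1-aminodiene. N7 carries the formal positive charge, a methyl group and a double bond to the methylene carbon C3. C8 bears one hydrogen and a double bond to C5, and C5 carries two methyl groups, one of which is C10, the carbon that holds the migrating hydrogen H10. In the step, the H10-C10 bond breaks and the H10-C3 bond forms. N7-C3 drops to a single bond, and C5-C8 drops to a single bond. C8-C1 rises to a double bond, and C10-C5 rises to a double bond. The product `[CH2:10]=[C:5](C)/[CH:8]=[C:1](/CCC)[N:7](C)[CH3:3]` is neutral at every atom: C3 is now a methyl group on N7, which bears two methyl groups beside C1, and C10 is a methylene end on C5. Counted from the reactant at its lowest located minimum: electronic energies, gas phase, geometries from B3LYP-D3(BJ)/def2-SVP throughout. This step's barrier reads 5.9 kcal/mol at B3LYP-D3(BJ)/def2-SVP and 8.3 kcal/mol at ωB97M-V/def2-TZVP, a move by +2.4 kcal/mol. In its class the 127 steps computed alike have a median move of +2.3 kcal/mol; between +1.2 kcal/mol and +3.3 kcal/mol fall eight of ten moves: this step lies inside that span. An estimate for a next step of the class computed alike: its barrier at B3LYP-D3(BJ)/def2-SVP and the class's median on top, 1.1 kcal/mol either way, for the barrier at ωB97M-V/def2-TZVP; eight of ten or more of the counted steps bear that out. Left as it stands, this step's 5.9 kcal/mol at B3LYP-D3(BJ)/def2-SVP lies 2.4 kcal/mol from its barrier at ωB97M-V/def2-TZVP; the class's median added gives a sum of 8.2 kcal/mol, 0.1 kcal/mol away: within the allowance. The 127 steps counted include this step.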